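`C[N:1]=[N+:2]=[N-:7].Fc1ccccc1[C:3]#[CH:9]`

I start with the drawing. N1 carries a methyl group. N2 stands in the middle of the azide chain, and N7 is its free end. C3 carries the fluorophenyl ring, with the fluorine ortho to the alkyne. C9 is the terminal alkyne carbon and bears one hydrogen. The reaction as drawn is `C[N:1]=[N+:2]=[N-:7].Fc1ccccc1[C:3]#[CH:9]>>C[n:1]1[n:2][n:7][c:3](-c2ccccc2F)[cH:9]1`. As drawn, from left to right, this step is a 1,3-dipolar cycloaddition of an azide to an alkyne. Two bonds form: N1-C9 and N7-C3. The product ring has five atoms, three nitrogens and two carbons. I commit to that much from the structures alone.

Now, how hard should this be? The forecaster reasoned that the azide was a weak dipole with a large energy gap to its partner. It thought the alkyne was only mildly activated. The forecaster thought the ring would help a little by conjugation. It assumed the methyl group would change the azide little. The forecaster concluded that the addition should be slow. The forecaster reasoned that two pi bonds would be traded for two new single bonds and a stabilised ring. It expected the step to release energy.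

I need an energy now, so I fix the convention. The level is ωB97M-V/def2-TZVP//B3LYP-D3(BJ)/def2-SVP in the gas phase, the energies are given in electronic energy and a barrier is counted from the separated molecules, unless something else is named. For this saddle point the calculation has a 20.1 kcal/mol barrier at ωB97M-V/def2-TZVP//B3LYP-D3(BJ)/def2-SVP in the gas phase, in electronic energy, above the separated molecules. On the height of the climb, the blind forecast of 25.0 kcal/mol for the barrier in electronic energy above the separated molecules at ωB97M-V/def2-TZVP//B3LYP-D3(BJ)/def2-SVP in the gas phase lies 4.9 kcal/mol over the calculated value.

I move the zero next. The two partners also form a complex at the reactant end of the path. From there I get a 24.4 kcal/mol barrier at ωB97M-V/def2-TZVP//B3LYP-D3(BJ)/def2-SVP in the gas phase, in electronic energy, above the complex of the two partners. The distance between the two zeros has its own number.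

Counted from the complex of the two partners the barrier in electronic energy at B3LYP-D3(BJ)/def2-SVP in the gas phase is 6.3 kcal/mol higher than counted from the separated molecules. The depth of the complex is no sharp number here: in a double-zeta basis close partners borrow each other's basis functions, and that lowers both the complex and the transition state by a few kcal/mol against the separated molecules.

Now I keep the geometries and change the method. The barrier in electronic energy above the separated molecules in the gas phase, always with the saddle point and the minima on both sides as optimised at B3LYP-D3(BJ)/def2-SVP, comes to 14.9 kcal/mol at B3LYP-D3(BJ)/def2-SVP, 18.5 kcal/mol at B3LYP-D3(BJ)/def2-TZVP, 18.4 kcal/mol at M06-2X/6-31G(d), 18.6 kcal/mol at ωB97X-D/def2-SVP and 20.1 kcal/mol at ωB97M-V/def2-TZVP. I take the shifts one at a time. Going from B3LYP-D3(BJ)/def2-SVP to B3LYP-D3(BJ)/def2-TZVP//B3LYP-D3(BJ)/def2-SVP, in electronic energy in the gas phase, raises the barrier, counted from the separated molecules, by 3.6 kcal/mol. Next, going from B3LYP-D3(BJ)/def2-SVP to M06-2X/6-31G(d)//B3LYP-D3(BJ)/def2-SVP, in electronic energy in the gas phase, raises the barrier, counted from the separated molecules, by 3.5 kcal/mol. And going from B3LYP-D3(BJ)/def2-SVP to ωB97X-D/def2-SVP//B3LYP-D3(BJ)/def2-SVP, in electronic energy in the gas phase, raises the barrier, counted from the separated molecules, by 3.7 kcal/mol.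

That leaves the destination, the closed ring. The path has a reaction energy of -69.3 kcal/mol at ωB97M-V/def2-TZVP//B3LYP-D3(BJ)/def2-SVP in the gas phase, in electronic energy, between the minima at the two ends of the path. I note a reaction energy of -66.6 kcal/mol at B3LYP-D3(BJ)/def2-SVP in the gas phase, in electronic energy, between the minima at the two ends of the path. The step comes with a reaction energy of -78.1 kcal/mol at ωB97M-V/def2-TZVP//B3LYP-D3(BJ)/def2-SVP in the gas phase, in electronic energy, between the separate, relaxed molecules of the two sides. The blind forecast of -56.0 kcal/mol for the reaction energy in electronic energy between the separate, relaxed molecules of the two sides at ωB97M-V/def2-TZVP//B3LYP-D3(BJ)/def2-SVP in the gas phase lies 22.1 kcal/mol over the calculated value.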